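What does this step cost, and what does its transition state look like: `C[N:5]([SiH3:7])[C:4](c1cccc(C(F)(F)F)c1)=[O:8]>>C/[N:5]=[C:4](\c1cccc(C(F)(F)F)c1)[O:8][SiH3:7]`?

Let us take it slowly, starting from the way a forecaster would meet these structures. The forecaster pictured Si7 swinging across the amide and bound to N5 and O8 at once in a small ring.

As drawn, from left to right, this step is a 1,3-shift of a silyl group from nitrogen to oxygen.

Now read the drawing. C4 carries both N5 and O8, along with an aryl ring that has a trifluoromethyl group in the meta position, and N5 carries a methyl group. Si7-N5 breaks and Si7-O8 forms, while N5-C4 rises to a double bond and C4-O8 drops to a single bond.

With that in view, the forecaster reasoned that silicon would tolerate five neighbours reasonably well. The tight angles of the ring should still exact a price. The forecaster thought the trifluoromethyl group would pull electron density out of the ring and the carbonyl. That should make O8 a weaker nucleophile toward silicon and add a little to the barrier. The forecaster assumed the breaking and making would be nearly synchronous, with silicon roughly midway between N5 and O8. A central transition state was expected from this. Si7-N5 should be stretched beyond its normal length at that point, and Si7-O8 should still be elongated by a similar amount relative to the product.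

Let us now turn to the calculation, and begin with the geometry. The reactant has an Si7-N5 distance of 1.80 Å at the reactant end of the path. The optimised structure of the saddle region has an Si7-N5 distance of 2.02 Å at the transition state. The forecast of 1.98 Å for Si7-N5 came out 0.04 Å too short, which counts as a hit.

Now look at the oxygen side. Here the calculation has an Si7-O8 distance of 1.92 Å. The forecast of 1.92 Å for Si7-O8 came out exactly right, which counts as a hit. The path then ends with an Si7-O8 distance of 1.72 Å at the product end of the path.

Next comes the energy. Unless something else is named, an energy here is an electronic energy at ωB97M-V/def2-TZVP on geometries from B3LYP-D3(BJ)/def2-SVP in the gas phase, and a barrier is counted from the minimum at the reactant end of the path. The two ends of the path are separated by a reaction energy in electronic energy between the minima at the two ends of the path at ωB97M-V/def2-TZVP//B3LYP-D3(BJ)/def2-SVP in the gas phase that comes to 3.0 kcal/mol. The climb itself comes out as a 10.4 kcal/mol barrier in electronic energy above the minimum at the reactant end of the path at ωB97M-V/def2-TZVP//B3LYP-D3(BJ)/def2-SVP in the gas phase. The blind forecast of 26.0 kcal/mol for the barrier in electronic energy above the minimum at the reactant end of the path at ωB97M-V/def2-TZVP//B3LYP-D3(BJ)/def2-SVP in the gas phase came out 15.6 kcal/mol too high.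

That leaves the look of the transition state, and for this we need a scheme. The bond orders are of Wiberg's kind, in the IAO basis and the charges are IAO charges, at B3LYP-D3(BJ)/def2-SVP. The two bonds to silicon appear as Si7-O8 with a bond order of 0.46 at the transition state and Si7-N5 with a bond order of 0.47. The two bonds at carbon appear as N5-C4 with a bond order of 1.52 and C4-O8 with a bond order of 1.26. Nitrogen's charge is worth a glance too: the computed path starts from N5 with a charge of -0.43 e at the reactant end of the path and arrives at N5 with a charge of -0.34 e at the transition state. Silicon's runs from Si7 with a charge of 0.75 e at the reactant end of the path to Si7 with a charge of 0.78 e at the transition state.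

How far have the bonds come? Si7-O8 stands at 59% of its change in bond order, and Si7-N5 stands at 46% of its change in bond order. The two forming and breaking bonds have made 53% of their change in bond order on average, and the calculation reports a synchronicity of 0.87 at the transition state. Along the path the bonds change in one stage. The blind forecast that the transition state would be central holds: this is a central transition state.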